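In `c1c(cccc1)C(=O)Oc1c[n:3]c2c(c1)ncn2C.C(=C)[CH2:6][Br:4]>>c1(ccccc1)C(Oc1c[n+:3](c2n(cnc2c1)C)[CH2:6]C=C)=O.[Br-:4]`, C6 is a methylene carbon that carries Br4 and a vinyl group. N3 is the nitrogen of the six-membered ring of a fused ring system. It is bonded to a ring carbon bearing hydrogen and to a fusion carbon, and that fusion carbon also bears the methyl-substituted nitrogen of the five-membered ring. The benzoate ester oxygen sits on the ring carbon next to the hydrogen-bearing neighbour of N3. Between the two sides N3-C6 forms and C6-Br4 breaks; in the product N3 carries a formal positive charge and Br4 is a bromide ion. The drawing shows a displacement of halide from an alkyl halide by the ring nitrogen of a pyridine-type ring. How high is the barrier of this step? Does one number answer that, or does the answer depend on the kind of energy and on the zero of the count?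

To begin with, the scale is gas-phase electronic energy, from the separated molecules, unless noted. The neural network potential OrbMol v2 produced geometries and energies. This step carries a barrier that comes to 28.5 kcal/mol above the separate molecules, in electronic energy. The next kind of energy on hand is free energy, with low modes treated after Grimme. In that treatment the entropy of each vibration lies between that of a harmonic oscillator and that of a free rotor, the softer vibrations standing closer to the rotor, while zero-point energy and enthalpy stay harmonic. The step then carries a barrier that comes to 42.8 kcal/mol above the isolated molecules, in free energy (Grimme's treatment of low modes, 1 atm and 298 K). On the scale of free energy, the barrier counted from the separate molecules stands 14.3 kcal/mol higher than in electronic energy. The path started from one initial conformer.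

From where is the barrier counted? Two zeros are available for two partners: the isolated molecules, and the minimum in which the substrate and the allyl bromide are held as one pair on the reactant side of the saddle point. The second zero gives a barrier that comes to 32.4 kcal/mol above the complex of both partners, in electronic energy. The electronic barrier is 3.9 kcal/mol higher from the partners' complex than from the separate molecules. Beside it stands a barrier that comes to 35.2 kcal/mol above the partners' complex, in free energy. The potential was fitted to ωB97M-V/def2-TZVPD.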